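`Fc1ccccc1[C@@H:9]1[CH2:3][C:1](C(F)(F)F)=[N:4]1`

How long has C3-C9 grown by the time the path reaches its top? Let us put the step on the board: `Fc1ccccc1[C@@H:9]1[CH2:3][C:1](C(F)(F)F)=[N:4]1>>Fc1ccccc1/[CH:9]=[N:4]\[C:1](C(F)(F)F)=[CH2:3]`. The step drawn here, read from left to right, is a four-electron ring opening of a 1-azetine.

On the left we have a four-membered ring. Going round it, we meet C1, N4, C9 and C3. C1 carries the trifluoromethyl group and a double bond to N4. C3 is a methylene. C9 carries a hydrogen and the fluorophenyl ring. On the right the ring is open, and the chain has a methylene end at C3. One bond breaks, C3-C9. C3-C1 rises to a double bond, N4-C9 rises to a double bond, and C1-N4 drops to a single bond.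

That gives us plenty to ask. How far has the breaking bond travelled at the transition state? What do the bonds around it look like there? Does charge collect on either end of the breaking bond?

Bond orders are Wiberg bond orders in the IAO basis and charges are IAO charges, at B3LYP-D3(BJ)/def2-SVP.

Take the breaking bond. The calculation has a C3-C9 distance of 1.57 Å at the reactant end of the path and a C3-C9 distance of 2.15 Å at the transition state. The same structure carries a C3-C9 bond order of 0.53, and C3-C9 has covered 48% of the way to its product bond order. Around the breaking bond, the optimised structure has a C3-C1 bond order of 1.30, an N4-C9 bond order of 1.29 and a C1-N4 bond order of 1.58. This is a central transition state, and the path runs in one stage.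

Now the charges at the two ends of the breaking bond. The methylene end appears as C3 with a charge of -0.29 e at the reactant end of the path, then C3 with a charge of -0.34 e at the transition state. The end bearing the fluorophenyl ring appears as C9 with a charge of 0.02 e at the reactant end of the path, then C9 with a charge of 0.07 e at the transition state.

How high is the climb to this structure, and where does the step end? What follows is free energy (harmonic, 1 atm) at ωB97M-V/def2-TZVP on geometries from B3LYP-D3(BJ)/def2-SVP in the gas phase wherever nothing else is named, with each barrier counted from the minimum at the reactant end of the path. For the climb, we arrive at a barrier in free energy (harmonic, 1 atm) above the minimum at the reactant end of the path at ωB97M-V/def2-TZVP//B3LYP-D3(BJ)/def2-SVP in the gas phase that comes to 37.9 kcal/mol. The open chain `C=C(/N=C\c1ccccc1F)C(F)(F)F` closes the step with a -2.7 kcal/mol reaction energy in free energy (harmonic, 1 atm) between the minima at the two ends of the path at ωB97M-V/def2-TZVP//B3LYP-D3(BJ)/def2-SVP in the gas phase.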